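Here are the groups on and next to the reacting atoms, as drawn: `Fc1cccc([C:10]([CH:3]=[C:1]=[O:8])=[O:2])c1.C1C[C:7](=[O:6])C1>>Fc1cccc([C:10]2=[CH:3][C:1](=[O:8])[O:6][C:7]3(CCC3)[O:2]2)c1`. As drawn, from left to right, this step is a [4+2] cycloaddition of an alpha-oxoketene with a carbonyl compound to a 1,3-dioxin-4-one.

The partner on the left is a ketene with a ketone attached. C1 is the ketene carbon: it holds O8 and is joined to C3 by a double bond. C3 carries one hydrogen, and its other neighbour is C10. C10 is the ketone carbon: it holds O2 by a double bond and also carries the aryl ring, a benzene ring with fluorine meta to C10. The partner on the right is cyclobutanone. Its carbonyl carbon C7 holds O6 by a double bond and stands in a four-membered ring between two methylene groups, and that ring carries no other substituent.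

Four atoms of the ketene partner take part, the chain O2, C10, C3 and C1, along with two atoms of cyclobutanone, C7 and O6. Two bonds form: O2-C7 joins the ketone oxygen to the carbonyl carbon of cyclobutanone, and C1-O6 joins the ketene carbon to the carbonyl oxygen. No bond breaks as drawn. C7-O6, O2-C10 and C3-C1 each drop to a single bond, and C10-C3 rises to a double bond.

The product holds a new six-membered ring. In it C7 bears both O2 and O6 and remains part of the four-membered ring, a spiro centre. C1 bears O8 and O6, an ester group inside the ring, and C10 keeps the aryl ring.

Geometries from B3LYP-D3(BJ)/def2-SVP; on them electronic energies in the gas phase, barriers from the complex of the two partners. The two molecules first bind to a complex that lies 9.2 kcal/mol below them at B3LYP-D3(BJ)/def2-SVP; the saddle point lies above that complex and 2.9 kcal/mol below the separated molecules: hence the barriers here count from the complex. The depth of the complex is no sharp number here: in a double-zeta basis close partners borrow each other's basis functions, and that lowers both the complex and the transition state by a few kcal/mol against the separated molecules. The barrier of this step: 6.3 kcal/mol at B3LYP-D3(BJ)/def2-SVP; 9.6 kcal/mol at ωB97M-V/def2-TZVP; the move, +3.3 kcal/mol. Of its class 248 steps are computed alike: for them that move has a median of +3.2 kcal/mol, and eight of ten lie between +2.1 kcal/mol and +3.8 kcal/mol: this step lies inside that span. For a next step of this class computed alike: add the class's median to the barrier at B3LYP-D3(BJ)/def2-SVP and allow for 1.1 kcal/mol: in eight of ten or more of these steps the sum lay that near the barrier at ωB97M-V/def2-TZVP. For this step too the sum came within the allowance: 9.5 kcal/mol, 0.1 kcal/mol from its barrier at ωB97M-V/def2-TZVP; taken as it is, the barrier at B3LYP-D3(BJ)/def2-SVP misses that at ωB97M-V/def2-TZVP by 3.3 kcal/mol; this step is one of the 248 steps counted.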